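The bonds to be made and broken can be read off the labelled reaction `CCc1ccc(/[N:5]=[C:3](\C)[N:1]=[N+:7]=[N-:9])cc1>>CCc1ccc(-[n:5]2[c:3](C)[n:1][n:7][n:9]2)cc1`: N5-N9 is made, and no bond is broken outright. As drawn, from left to right, this step is an azide-tetrazole ring closure.

On the left, N5 carries the benzene ring with its ethyl group and is doubly bound to C3. C3 also bears a methyl group and is singly bound to N1. N1, N7 and N9 form the azide chain, with a formal positive charge on N7 and a formal negative charge on N9. N5 and N9 have no bond between them in this structure. The right-hand structure holds a five-membered ring of one carbon and four nitrogen atoms, and it is drawn with no formal charges. The benzene ring stays on N5 and the methyl group stays on C3 on both sides of the arrow, and the bonds to these groups are absent from the changes.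

Three other bonds are present on both sides. In what comes next, by bond order is meant the Wiberg bond order in the IAO basis. The calculation has the order of C3-N1 going up across the step, and the orders of N5-C3 and N7-N9 going down.

The open questions concern the path. Where on it does the transition state lie, and how high does it stand? Does the path divide into stages? How far has the new bond come at points on either side of the transition state?

For all that follows, energies are given in electronic energy at B3LYP-D3(BJ)/def2-SVP in the gas phase, unless something else is named, and a barrier is counted from the minimum at the reactant end of the path. The pair of atoms to look at on the climb is N5 and N9, the two ends of the chain that runs through C3, N1 and N7. In the calculation, 25% into the stretch of the path in which the bonds change, the electronic energy at B3LYP-D3(BJ)/def2-SVP in the gas phase stands at 13.6 kcal/mol above the minimum at the reactant end of the path; N5-N9 is 2.26 Å long (bond order 0.25).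

Where, then, is the saddle point? The transition state comes at 33% of the stretch of the path in which the bonds change, and judged by how far the bond changes have come, the transition state is early. The path has a barrier in electronic energy above the minimum at the reactant end of the path at B3LYP-D3(BJ)/def2-SVP in the gas phase that comes to 13.9 kcal/mol, and beside it stands a barrier in electronic energy above the minimum at the reactant end of the path at ωB97M-V/def2-TZVP//B3LYP-D3(BJ)/def2-SVP in the gas phase that comes to 14.7 kcal/mol.

Does the path divide anywhere? The path has a single stage.

Where along the stretch does the new bond reach the midpoint of its change? N5-N9 reaches half of its change at 58% of the stretch of the path in which the bonds change. The same pair of atoms is the thing to look at once more. On the computed path, 74% into the stretch of the path in which the bonds change, the electronic energy at B3LYP-D3(BJ)/def2-SVP in the gas phase stands at 5.6 kcal/mol above the minimum at the reactant end of the path; N5-N9 is 1.70 Å long (bond order 0.82).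

The point at 74% of that stretch is not the path's end: its energy stands 18.1 kcal/mol above the minimum at the product end of the path. The step comes with a reaction energy of -12.5 kcal/mol in electronic energy between the minima at the two ends of the path at B3LYP-D3(BJ)/def2-SVP in the gas phase.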